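`[H]/N=C(/C)[CH2:6][C-:8]=[NH2+:4]`

Let us start with the ring in which everything happens: three atoms, C6, H6 and C8. We draw the starting structure as `[H]/N=C(/C)[CH2:6][C-:8]=[NH2+:4]`. C6 is a methylene carbon. On one side it carries the carbon of the imine group, which also bears a methyl group. On the other side it is joined to C8. As drawn, C8 has a formal negative charge, bears no hydrogen of its own, and is doubly bonded to N4, an amino nitrogen with a formal positive charge.

The product is `[H]/N=C(C)\[CH:6]=[CH:8]/[NH2:4]`. Reading one drawing against the other, H6 moves from C6 to its neighbour C8. C6-H6 breaks and C8-H6 forms. In the drawings C6-C8 rises to a double bond and N4-C8 drops to a single bond, and both formal charges are gone.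

What do we want to know? Where does H6 sit when it bridges the two carbons? How far has each of its two bonds changed there? What have the two skeletal bonds done by then? And how high is the climb through so small a ring?

We take the position of the hydrogen to begin with. The calculation places it so that C8-H6 at the transition state, 1.32 Å, and C6-H6, 1.34 Å, are about the same. For reference, the path starts with a C6-H6 distance of 1.10 Å at the reactant end of the path.

For the next question we need a convention: the charges are IAO charges and the bond orders are of Wiberg's kind, in the IAO basis, at B3LYP-D3(BJ)/def2-SVP. On that scale the calculation gives C8-H6 with a bond order of 0.45 at the transition state and C6-H6 with a bond order of 0.46. For the skeleton it gives N4-C8 with a bond order of 1.38 and C6-C8 with a bond order of 1.39. As for the place of this point between the two ends, this is a central transition state, and the path runs in one stage.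

Does the moving hydrogen carry charge as it crosses? The calculation gives a charge of 0.15 e on H6 at the reactant end of the path and a charge of 0.22 e on H6 at the transition state.

Now the energies, again with a convention: energies are given in electronic energy at M06-2X/def2-TZVP//B3LYP-D3(BJ)/def2-SVP in the gas phase, unless something else is named, and a barrier is counted from the minimum at the reactant end of the path. The climb to the three-membered ring comes out as a barrier of 29.7 kcal/mol in electronic energy above the minimum at the reactant end of the path at M06-2X/def2-TZVP//B3LYP-D3(BJ)/def2-SVP in the gas phase. And where does the step end? The calculation gives a reaction energy of -35.6 kcal/mol in electronic energy between the minima at the two ends of the path at M06-2X/def2-TZVP//B3LYP-D3(BJ)/def2-SVP in the gas phase.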